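Which bonds have to change? The drawing settles that part: `CCC(=O)[C@H:9]1[CH2:2][C:5](C(F)(F)F)=[N:7]1>>CCC(=O)/[CH:9]=[N:7]/[C:5](C(F)(F)F)=[CH2:2]`. C2-C9 breaks, and no two atoms that were apart become bonded. C2-C5 rises to a double bond, N7-C9 rises to a double bond, and C5-N7 drops to a single bond. The reactant holds a four-membered ring of three carbons and one nitrogen. The trifluoromethyl group stands on C5 and the carbonyl group on C9, and both stay on those atoms in the product. The product is an open chain in which C9, N7, C5 and C2 are linked in that order.

As drawn, from left to right, this step is a four-electron ring opening of a 1-azetine.

Three things still have to be known. How high is the saddle point of this step? From which minimum is that height taken? And how much of the figure belongs to the chosen level?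

Every answer below rests on one convention: energies are given in electronic energy at ωB97M-V/def2-TZVP//B3LYP-D3(BJ)/def2-SVP in the gas phase, unless something else is named, and a barrier is counted from the reactant at its lowest located minimum. With that in place, the calculation gives the saddle point a barrier of 35.5 kcal/mol in electronic energy above the reactant at its lowest located minimum at ωB97M-V/def2-TZVP//B3LYP-D3(BJ)/def2-SVP in the gas phase.

What has to be known next is the starting point. The path to this saddle point has a minimum at its reactant end, and that minimum is a starting point of its own. The same saddle point, taken from there, has a barrier of 34.9 kcal/mol in electronic energy above the minimum at the reactant end of the path at ωB97M-V/def2-TZVP//B3LYP-D3(BJ)/def2-SVP in the gas phase.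

The third question asks what a change of level does to one and the same saddle point. On the geometries optimised at B3LYP-D3(BJ)/def2-SVP, the saddle point's and those of the minima on both sides, the barrier in electronic energy above the reactant at its lowest located minimum in the gas phase comes to 31.7 kcal/mol at B3LYP-D3(BJ)/def2-SVP, 30.6 kcal/mol at B3LYP-D3(BJ)/def2-TZVP, 36.0 kcal/mol at M06-2X/6-31G(d), 35.2 kcal/mol at PBE0-D3(BJ)/def2-SVP and 35.5 kcal/mol at ωB97M-V/def2-TZVP. Each shift needs checking against the level that made the geometries. Going from B3LYP-D3(BJ)/def2-SVP to B3LYP-D3(BJ)/def2-TZVP//B3LYP-D3(BJ)/def2-SVP, in electronic energy in the gas phase, lowers the barrier, counted from the reactant at its lowest located minimum, by 1.1 kcal/mol. Next, going from B3LYP-D3(BJ)/def2-SVP to M06-2X/6-31G(d)//B3LYP-D3(BJ)/def2-SVP, in electronic energy in the gas phase, raises the barrier, counted from the reactant at its lowest located minimum, by 4.3 kcal/mol. And going from B3LYP-D3(BJ)/def2-SVP to PBE0-D3(BJ)/def2-SVP//B3LYP-D3(BJ)/def2-SVP, in electronic energy in the gas phase, raises the barrier, counted from the reactant at its lowest located minimum, by 3.5 kcal/mol.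

Where does the step lead? The path ends with a reaction energy in electronic energy between the minima at the two ends of the path at B3LYP-D3(BJ)/def2-SVP in the gas phase that comes to -10.0 kcal/mol. The same path also has a reaction energy in electronic energy between the minima at the two ends of the path at ωB97M-V/def2-TZVP//B3LYP-D3(BJ)/def2-SVP in the gas phase that comes to -5.2 kcal/mol.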